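In `C[C:2](C)=[CH:8][C:3](C)(O)[O:6]O>>C[C:2](C)([O:6]O)/[CH:8]=[C:3](/C)O`, C2-O6 has to be made and C3-O6 has to be broken: what does that involve, and how high is the barrier for it?

In this step a carbon-oxygen bond forms, a carbon-oxygen bond breaks, a carbon-carbon single bond becomes a double bond and a carbon-carbon double bond becomes a single bond; the steps of its class, steps that start from one molecule, taken from two public data sets and computed anew, all share this pattern of bonds between the same elements. The sorting looks at the changing bonds and at which of them share an atom, at nothing beyond in the molecule; the members hold up to 10 non-hydrogen atoms.

Let us go through the reactant from one end of its chain to the other. It is an open-chain molecule built on three carbons, C2, C8 and C3, with a double bond between C2 and C8. C2 carries two methyl groups, and C8 carries one hydrogen. C3 is a saturated carbon with four neighbours: C8, a methyl group, a hydroxyl group and O6. O6 is the inner oxygen of a hydroperoxy group, and its partner oxygen bears the hydrogen. C8 stands between C2 and C3, so O6 has to span one carbon to change its partner. In the same step, C2-C8 drops to a single bond and C3-C8 rises to a double bond. At the saddle point, the reacting atoms C2, C8, C3 and O6 form a ring of four atoms. The product is an enol: C2 now bears the hydroperoxy group beside its two methyl groups, and C3, doubly bonded to C8, bears a methyl and a hydroxyl group.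

Gas phase, electronic energies, barriers from the minimum at the reactant end of the path; the geometries come from B3LYP-D3(BJ)/def2-SVP.

This step's barrier is 48.4 kcal/mol at B3LYP/def2-SVP and 47.7 kcal/mol at B3LYP-D3(BJ)/def2-SVP: it moves by -0.7 kcal/mol. Its class, 302 steps computed alike, has a median of -0.4 kcal/mol for that change, with eight of ten from -1.1 kcal/mol to +0.2 kcal/mol: this step lies inside that span. In the median the class hardly moves, by -0.4 kcal/mol: what matters is the allowance; what carries over to a next step computed alike is the barrier at B3LYP/def2-SVP plus the class's median, with an allowance of 0.7 kcal/mol, as an estimate of the barrier at B3LYP-D3(BJ)/def2-SVP: of the steps counted, eight of ten or more bear that out. If nothing is added, this step's barrier at B3LYP/def2-SVP is 0.7 kcal/mol off the one at B3LYP-D3(BJ)/def2-SVP; adding the median gives 48.0 kcal/mol and leaves 0.3 kcal/mol: within the allowance. This step belongs to the 302 steps counted.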